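Question: which numbers can be quoted as the barrier of the endo cycloaddition of `C=C/C=C\OC` to `O=C1C=CCO1`, and how do they relate to one another?

Start with the structures as drawn. In `CO/[CH:3]=[CH:8]\[CH:1]=[CH2:2]` the four carbons C2, C1, C8 and C3 make up a diene, and a methoxy group sits on the terminal carbon C3. In `O=C1OC[CH:9]=[CH:6]1` the double bond C9-C6 lies inside a five-membered lactone ring. C6 is bonded to the carbonyl carbon, and C9 is bonded to the ring methylene next to the ring oxygen. The bonds C2-C9 and C3-C6 form. C2-C1, C8-C3 and C9-C6 each drop to a single bond, while C1-C8 rises to a double bond. The product is `CO[C@H]1C=CC[C@@H]2COC(=O)[C@@H]21`, a cyclohexene joined to the lactone. At the transition state the reacting atoms form a ring of six atoms, and the approach is endo.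

The forecaster reasoned that the methoxy group pushes electron density toward C2 and that the lactone carbonyl makes C9 the receiving end. It reasoned that this pairing of the ends is electronically well suited and should bring the barrier down. The forecaster judged the lactone to be only a moderately reactive partner, and it expected the inward methoxy group to cost something once the diene curls up for ring closure. For the reaction energy the forecaster argued that exchanging two pi bonds for two sigma bonds should release a great deal of energy. It thought that the fused ring system and the lost conjugation of the carbonyl group with the alkene would take part of this back.

A convention is needed next: barriers are counted from the separated molecules; unless something else is named they are given in electronic energy, in the gas phase, at ωB97M-V/def2-TZVP//B3LYP-D3(BJ)/def2-SVP. With this convention the saddle point has a 21.1 kcal/mol barrier in electronic energy above the separated molecules at ωB97M-V/def2-TZVP//B3LYP-D3(BJ)/def2-SVP in the gas phase. On this quantity, the blind forecast of 18.0 kcal/mol for the barrier in electronic energy above the separated molecules at ωB97M-V/def2-TZVP//B3LYP-D3(BJ)/def2-SVP in the gas phase lies 3.1 kcal/mol under the calculated value. The product side is reached with a reaction energy of -40.7 kcal/mol in electronic energy between the separate, relaxed molecules of the two sides at ωB97M-V/def2-TZVP//B3LYP-D3(BJ)/def2-SVP in the gas phase. The blind forecast of -36.0 kcal/mol for the reaction energy in electronic energy between the separate, relaxed molecules of the two sides at ωB97M-V/def2-TZVP//B3LYP-D3(BJ)/def2-SVP in the gas phase lies 4.7 kcal/mol over the calculated value.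

Now change the kind of energy step by step. As to the vibrational ground level, going from electronic energy to electronic energy with zero-point energy at B3LYP-D3(BJ)/def2-SVP in the gas phase raises the barrier, counted from the separated molecules, by 2.0 kcal/mol. That leaves a 23.1 kcal/mol barrier in electronic energy with zero-point energy above the separated molecules at ωB97M-V/def2-TZVP//B3LYP-D3(BJ)/def2-SVP in the gas phase. The enthalpy of activation is the difference in enthalpy between the transition state and the reactants, that is, the electronic energy with zero-point and thermal contributions and the pressure-volume term. For this reaction it comes out as a 22.2 kcal/mol barrier in enthalpy above the separated molecules at ωB97M-V/def2-TZVP//B3LYP-D3(BJ)/def2-SVP in the gas phase. For the free energy, going from electronic energy to free energy (harmonic, 1 atm) at B3LYP-D3(BJ)/def2-SVP in the gas phase raises the barrier, counted from the separated molecules, by 16.1 kcal/mol. The result is a 37.2 kcal/mol barrier in free energy (harmonic, 1 atm) above the separated molecules at ωB97M-V/def2-TZVP//B3LYP-D3(BJ)/def2-SVP in the gas phase. Treating the low modes differently yields a 37.2 kcal/mol barrier in free energy (low modes after Grimme, 1 atm) above the separated molecules at ωB97M-V/def2-TZVP//B3LYP-D3(BJ)/def2-SVP in the gas phase. Changing the standard state as well produces a 35.3 kcal/mol barrier in free energy (low modes after Grimme, 1 M) above the separated molecules at ωB97M-V/def2-TZVP//B3LYP-D3(BJ)/def2-SVP in the gas phase.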